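The ring of reacting atoms, where the bonds change, has six members at the exo saddle point of this step: `COC/[CH:8]=[CH:4]/[CH:2]=[CH2:5].c1coc([CH:1]=[O:3])n1>>COC[C@H:8]1[CH:4]=[CH:2][CH2:5][O:3][C@@H:1]1c1ncco1`. Four of them, C8, C4, C2 and C5, come from the diene, which carries the methoxymethyl group on C8. The other two, C1 and O3, come from the aldehyde, whose C1 carries the five-membered ring with oxygen and nitrogen in it. The step drawn here, read from left to right, is a hetero-Diels-Alder reaction of a diene with a heterodienophile.

Reading the two sides against each other, two bonds form: C8-C1 and C5-O3. C1-O3 drops to a single bond. C8-C4 drops to a single bond, C2-C5 drops to a single bond, and C4-C2 rises to a double bond. On the right-hand side, C8 and C1 are neighbours and carry the methoxymethyl group and the five-membered ring.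

Note to self on where the structures come from: the saddle point and the minima on both sides were optimised at B3LYP-D3(BJ)/def2-SVP, and every other level here is a single point on those structures. What I want to pin down for this one saddle point: how high is the barrier at each level, what is the reaction energy at each level, and how far does each barrier lie from the one at the level of the optimisation?

For these notes, unless something else is named, barriers are counted from the separated molecules and given in electronic energy, in the gas phase, at B3LYP-D3(BJ)/def2-SVP. Start with the structures' own level, where the calculation gives a barrier that comes to 17.7 kcal/mol in electronic energy above the separated molecules at B3LYP-D3(BJ)/def2-SVP in the gas phase. The first single point yields a barrier that comes to 28.5 kcal/mol in electronic energy above the separated molecules at B3LYP/def2-SVP//B3LYP-D3(BJ)/def2-SVP in the gas phase. The second brings a barrier that comes to 22.4 kcal/mol in electronic energy above the separated molecules at M06-2X/def2-TZVP//B3LYP-D3(BJ)/def2-SVP in the gas phase. The third shows a barrier that comes to 19.3 kcal/mol in electronic energy above the separated molecules at PBE0-D3(BJ)/def2-TZVP//B3LYP-D3(BJ)/def2-SVP in the gas phase.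

Now the two ends of the step, with the saddle point left aside. The level of the optimisation has a reaction energy of -25.7 kcal/mol in electronic energy between the separate, relaxed molecules of the two sides at B3LYP-D3(BJ)/def2-SVP in the gas phase. The first single point yields a reaction energy of -16.8 kcal/mol in electronic energy between the separate, relaxed molecules of the two sides at B3LYP/def2-SVP//B3LYP-D3(BJ)/def2-SVP in the gas phase. Next comes a reaction energy of -27.4 kcal/mol in electronic energy between the separate, relaxed molecules of the two sides at M06-2X/def2-TZVP//B3LYP-D3(BJ)/def2-SVP in the gas phase. The third single point shows a reaction energy of -28.1 kcal/mol in electronic energy between the separate, relaxed molecules of the two sides at PBE0-D3(BJ)/def2-TZVP//B3LYP-D3(BJ)/def2-SVP in the gas phase.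

How far apart are the barriers, then? Taking the levels in the same order, with B3LYP-D3(BJ)/def2-SVP as the reference, B3LYP/def2-SVP//B3LYP-D3(BJ)/def2-SVP gives a barrier, counted from the separated molecules, that is 10.8 kcal/mol higher, in electronic energy in the gas phase. Next, with B3LYP-D3(BJ)/def2-SVP as the reference, M06-2X/def2-TZVP//B3LYP-D3(BJ)/def2-SVP gives a barrier, counted from the separated molecules, that is 4.7 kcal/mol higher, in electronic energy in the gas phase. Then, with B3LYP-D3(BJ)/def2-SVP as the reference, PBE0-D3(BJ)/def2-TZVP//B3LYP-D3(BJ)/def2-SVP gives a barrier, counted from the separated molecules, that is 1.6 kcal/mol higher, in electronic energy in the gas phase.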